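Start with what sits on the reacting atoms. One partner is the bare ketene `O=[C:7]=[CH2:6]`: C6 is a methylene end with nothing on it but hydrogens, and C7 is the carbonyl carbon joined to it. The other partner is the substituted ketene `CC(Cl)=[C:1]=[O:4]`: C1 is its central carbon, O4 is the oxygen on C1, and the carbon on the far side of C1 carries a methyl group and a chlorine. Neither the methyl group nor the chlorine sits on an atom that gets a new bond, but both stand right next to C1. The reaction as drawn is `O=[C:7]=[CH2:6].CC(Cl)=[C:1]=[O:4]>>C/C(Cl)=[C:1]1\[CH2:6][C:7](=O)[O:4]1`.

As drawn, from left to right, this step is a [2+2] cycloaddition of two ketenes to a 4-alkylidene beta-lactone (the diketene type).

The drawing tells us which bonds have to change. Two bonds form: C6-C1 and C7-O4. C6-C7 drops to a single bond, and C1-O4 drops to a single bond as well. The drawn product holds a four-membered ring. In that product the methylene carbon C6 stands between C1 and C7, C7 keeps its outer oxygen as a carbonyl, and C1 keeps its double bond to the carbon with the methyl group and the chlorine.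

One would expect C6 to be the nucleophilic end of its ketene and C1 to be the electrophilic site of the other. The chlorine should make C1 more electrophilic, and the methyl group should offset that slightly. The forecaster reasoned that attack of C6 on C1 should come first, and that this attack would build negative charge on O4. Only when the carbon-carbon bond had substantially developed would O4 swing round and close onto C7. The forecaster pictured that ring closure as a second stage of the same path. The transition state should sit roughly midway in overall progress. The forecaster judged that the chlorine should bring the barrier below that of the unsubstituted case.

That is as far as the drawing can take anyone, so now to the calculation. The level is B3LYP-D3(BJ)/def2-SVP in the gas phase and the energies are given in electronic energy, unless something else is named; a barrier is counted from the complex of the two partners. By bond order is meant the Wiberg bond order in the IAO basis.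

Three things matter to anyone planning around this step: where the top of the climb sits, how high it is, and whether the two new bonds arrive together or one at a time.

Where does the transition state lie? The transition state lies at 47% of the stretch of the path in which the bonds change. The blind forecast that the transition state would be central holds: judged by how far the bond changes have come, the transition state is central.

What do the two new bonds look like around there? At 47% of the stretch of the path in which the bonds change the electronic energy at B3LYP-D3(BJ)/def2-SVP in the gas phase is 20.7 kcal/mol above the complex of the two partners, with C6-C1 at 1.62 Å (bond order 0.75), C7-O4 at 2.46 Å (0.14). At the transition state, C6-C1 is further along than C7-O4.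

Next comes the height. The climb comes out as a 20.7 kcal/mol barrier in electronic energy above the complex of the two partners at B3LYP-D3(BJ)/def2-SVP in the gas phase, beside a 20.8 kcal/mol barrier in electronic energy above the complex of the two partners at ωB97M-V/def2-TZVP//B3LYP-D3(BJ)/def2-SVP in the gas phase. On this height, the blind forecast of 27.0 kcal/mol for the barrier in electronic energy above the complex of the two partners at B3LYP-D3(BJ)/def2-SVP in the gas phase came out 6.3 kcal/mol too high.

That leaves the sequence. Do the two new bonds arrive together or one at a time? The place to read that is each bond's own progress along the stretch. C6-C1 reaches half of its change at 30% of the stretch of the path in which the bonds change, and C7-O4 reaches half of its change at 72% of that stretch. As to the sequence, the blind forecast that C6-C1 would change before C7-O4 along the path holds: along the path C7-O4 lags behind C6-C1. For the shape of the whole path, the forecast that the path would run in two stages does not hold: the path has a single stage.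

What remains is the ring. The same two distances are worth reading once more, this time at the other side of the stretch. At 98% of the stretch of the path in which the bonds change the electronic energy at B3LYP-D3(BJ)/def2-SVP in the gas phase is 8.9 kcal/mol below the complex of the two partners, with C6-C1 at 1.51 Å (bond order 0.97), C7-O4 at 1.44 Å (0.91).

At 98% of that stretch the path is not yet at its end: the energy there lies 20.2 kcal/mol above the minimum at the product end of the path. Overall the calculation finds a reaction energy in electronic energy between the minima at the two ends of the path at B3LYP-D3(BJ)/def2-SVP in the gas phase that comes to -29.1 kcal/mol.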